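The drawn structures: `O([C@H](C[C:9]#[CH:8])C)N=C1CCN(CC1)C.c1cc(ccc1[N:2]=[N+:6]=[N-:5])OC>>[n:6]1[n:5][cH:8][c:9](C[C@H](C)ON=C2CCN(C)CC2)[n:2]1-c1ccc(OC)cc1`. C8 is the terminal alkyne carbon and bears the hydrogen, and C9 is the internal alkyne carbon and carries the side chain. That chain runs through a methylene group to a stereocentre with a methyl group, then through oxygen to a nitrogen that is double-bonded to a carbon of a six-membered ring, and that ring holds a methylated nitrogen. In the anisyl azide, N2 bears the ring with the methoxy group, N6 is the middle nitrogen and N5 the terminal one. Two new bonds form, C8-N5 and C9-N2. In the product N2, N6, N5, C8 and C9 make up the triazole ring, with the side chain on C9 and the hydrogen on C8.

This is a cycloaddition of an azide to a terminal alkyne that gives the 1,5-triazole.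

The forecaster saw the structures, the bonds that change, the method and the questions, and no number. The forecaster judged the alkyne to be unactivated, and it reasoned that the distant groups on the chain would leave its electronics alone. The methoxy group should move the barrier only slightly. The forecaster expected the main cost to lie in bending the azide and the alkyne, only partly repaid by early orbital interaction. It expected a small extra cost from the contacts that the two partners would lose as they reorganise. It also expected a further small cost from the orientation drawn here, since that orientation would bring the ring on N2 close to the chain. The forecaster concluded on a figure for the barrier from these costs.

For the transition state, the forecaster expected both new bonds to be long, with C8-N5 the more advanced. It reasoned that N5 and C8 would meet freely, and that contact between the ring on N2 and the chain on C9 would hold C9-N2 back. It guessed a length for each of the two bonds on these grounds.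

The origin of the geometries and energies is the neural network potential OrbMol v2. The potential aims to copy ωB97M-V/def2-TZVPD. Energies and geometries both include a correction from a small network taught on like steps at the potential's target DFT level. Counting starts at the complex of both partners, in gas-phase electronic energy.

The height of the climb comes out as a 24.8 kcal/mol barrier. The blind guess of 25.0 kcal/mol for the barrier lies 0.2 kcal/mol over the calculated value. Across the whole step there is an energy change of -66.0 kcal/mol from start to end of the path. The barrier is counted from one arrangement and conformer of the partners, and a lower one is not ruled out.

Now the picture at the saddle point, where Wiberg bond orders and charges are from GFN2-xTB. For the two new bonds the calculation returns a C8-N5 bond order of 0.31 in the transition structure and a C9-N2 bond order of 0.22. The bonds of the alkyne and the azide show a C8-C9 bond order of 2.57, an N2-N6 bond order of 1.44 and an N6-N5 bond order of 2.05.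

Then the lengths. The product shows a C8-N5 distance of 1.35 Å at the path's end and C9-N2 at 1.36 Å at the path's product end. The computed saddle point shows C8-N5 of length 2.08 Å. The forecast of 2.05 Å for C8-N5 is 0.03 Å shorter than the calculated value. On the other new bond, the same structure has a C9-N2 distance of 2.20 Å in the transition state. The forecast of 2.25 Å for C9-N2 is 0.05 Å longer than the calculated value.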